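`COC[C:6]1=[CH:7][CH2:4][S:1](=O)(=O)[C@H:2]1C`

A: As drawn, C2 carries a methyl group and is bonded to S1 and C6. C6 carries the methoxymethyl group, C7 and C4 are bare ring carbons, and S1 bears two oxygens. The ring has five atoms. The step as drawn is `COC[C:6]1=[CH:7][CH2:4][S:1](=O)(=O)[C@H:2]1C>>COC/[C:6]([CH:7]=[CH2:4])=[CH:2]\C.O=[S:1]=O`.

A: The step drawn here, read from left to right, is a cheletropic loss of sulfur dioxide from a 3-sulfolene to a diene.

B: Which bonds have to change?

A: C2-S1 and C4-S1 break, and the sulfur leaves with its two oxygens. C4-C7 rises to a double bond, C6-C2 rises to a double bond, and C7-C6 drops to a single bond.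

B: What would one expect from the structures alone?

A: The forecaster reasoned that six electrons move in one cyclic event. The forecaster expected that cyclic transition state to be reasonably well stabilized. The methyl group on C2 should weaken C2-S1 slightly and should lower the barrier a little. The methoxymethyl group on C6 should have only a small effect. For the end of the step, the forecaster expected an uphill reaction in electronic energy. It reasoned that two carbon-sulfur bonds broken would outweigh one added conjugated double bond.

B: Then to the calculation. What is the convention?

A: Unless something else is named, an energy here is an electronic energy at ωB97M-V/def2-TZVP on geometries from B3LYP-D3(BJ)/def2-SVP in the gas phase, and a barrier is counted from the reactant at its lowest located minimum.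

B: And the height of the climb?

A: The calculation gives a barrier in electronic energy above the reactant at its lowest located minimum at ωB97M-V/def2-TZVP//B3LYP-D3(BJ)/def2-SVP in the gas phase that comes to 34.3 kcal/mol. On that height, the blind forecast of 33.0 kcal/mol for the barrier in electronic energy above the reactant at its lowest located minimum at ωB97M-V/def2-TZVP//B3LYP-D3(BJ)/def2-SVP in the gas phase lies 1.3 kcal/mol under the calculated value and counts as a hit.

B: What of zero-point energy?

A: Here we have a barrier in electronic energy with zero-point energy above the reactant at its lowest located minimum at ωB97M-V/def2-TZVP//B3LYP-D3(BJ)/def2-SVP in the gas phase that comes to 32.2 kcal/mol.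

B: Enthalpy?

A: That makes a barrier in enthalpy above the reactant at its lowest located minimum at ωB97M-V/def2-TZVP//B3LYP-D3(BJ)/def2-SVP in the gas phase that comes to 32.7 kcal/mol.

B: And free energy?

A: Next comes a barrier in free energy (harmonic, 1 atm) above the reactant at its lowest located minimum at ωB97M-V/def2-TZVP//B3LYP-D3(BJ)/def2-SVP in the gas phase that comes to 31.4 kcal/mol.

B: What does the treatment of low modes after Grimme do?

A: It gives each vibration an entropy between that of a harmonic oscillator and that of a free rotor, the softer the vibration, the closer to the rotor, while zero-point energy and enthalpy stay harmonic. With it there is a barrier in free energy (low modes after Grimme, 1 atm) above the reactant at its lowest located minimum at ωB97M-V/def2-TZVP//B3LYP-D3(BJ)/def2-SVP in the gas phase that comes to 31.5 kcal/mol.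

B: And the standard state?

A: Here stand a barrier in free energy (harmonic, 1 M) above the reactant at its lowest located minimum at ωB97M-V/def2-TZVP//B3LYP-D3(BJ)/def2-SVP in the gas phase that comes to 31.4 kcal/mol and a barrier in free energy (low modes after Grimme, 1 M) above the reactant at its lowest located minimum at ωB97M-V/def2-TZVP//B3LYP-D3(BJ)/def2-SVP in the gas phase that comes to 31.5 kcal/mol.

B: Now the same geometries with other functionals.

A: The barrier in electronic energy above the reactant at its lowest located minimum in the gas phase, always with the saddle point and the minima on both sides as optimised at B3LYP-D3(BJ)/def2-SVP, comes to 19.6 kcal/mol at B3LYP-D3(BJ)/def2-SVP, 30.7 kcal/mol at M06-2X/6-31G(d), 27.4 kcal/mol at PBE0-D3(BJ)/def2-SVP, 28.8 kcal/mol at ωB97X-D/def2-SVP and 34.3 kcal/mol at ωB97M-V/def2-TZVP.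

B: How does each compare with the functional that made the geometries?

A: In electronic energy in the gas phase, the change from B3LYP-D3(BJ)/def2-SVP to M06-2X/6-31G(d)//B3LYP-D3(BJ)/def2-SVP raises the barrier, counted from the reactant at its lowest located minimum, by 11.1 kcal/mol. Next, in electronic energy in the gas phase, the change from B3LYP-D3(BJ)/def2-SVP to PBE0-D3(BJ)/def2-SVP//B3LYP-D3(BJ)/def2-SVP raises the barrier, counted from the reactant at its lowest located minimum, by 7.8 kcal/mol. Then, in electronic energy in the gas phase, the change from B3LYP-D3(BJ)/def2-SVP to ωB97X-D/def2-SVP//B3LYP-D3(BJ)/def2-SVP raises the barrier, counted from the reactant at its lowest located minimum, by 9.1 kcal/mol.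

B: And the continuum models?

A: Going from the gas phase to a conductor-like polarizable continuum model of acetonitrile at B3LYP-D3(BJ)/def2-SVP, in electronic energy, raises the barrier, counted from the reactant at its lowest located minimum, by 1.5 kcal/mol. Also, going from the gas phase to the SMD (solvation model based on density) continuum model of acetonitrile at B3LYP-D3(BJ)/def2-SVP, in electronic energy, raises the barrier, counted from the reactant at its lowest located minimum, by 1.2 kcal/mol. For the other medium, going from the gas phase to a conductor-like polarizable continuum model of toluene at B3LYP-D3(BJ)/def2-SVP, in electronic energy, moves the barrier, counted from the reactant at its lowest located minimum, by 0.9 kcal/mol, which counts as about the same. Finally, going from the gas phase to the SMD (solvation model based on density) continuum model of toluene at B3LYP-D3(BJ)/def2-SVP, in electronic energy, moves the barrier, counted from the reactant at its lowest located minimum, by 0.6 kcal/mol, which counts as about the same.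

B: Where does the step lead?

A: The path ends with a 16.6 kcal/mol reaction energy in electronic energy between the minima at the two ends of the path at ωB97M-V/def2-TZVP//B3LYP-D3(BJ)/def2-SVP in the gas phase. Beside it stands a 2.7 kcal/mol reaction energy in electronic energy between the minima at the two ends of the path at B3LYP-D3(BJ)/def2-SVP in the gas phase. The last entry is a 20.3 kcal/mol reaction energy in electronic energy between the separate, relaxed molecules of the two sides at ωB97M-V/def2-TZVP//B3LYP-D3(BJ)/def2-SVP in the gas phase. The blind forecast of 17.0 kcal/mol for the reaction energy in electronic energy between the separate, relaxed molecules of the two sides at ωB97M-V/def2-TZVP//B3LYP-D3(BJ)/def2-SVP in the gas phase lies 3.3 kcal/mol under the calculated value.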